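On the left of `CC(=O)c1ccc([C:2]2=[CH:5][CH:7]=[CH:9][CH2:4][S:8]2)cc1>>CC(=O)c1ccc([C:2](/[CH:5]=[CH:7]\[CH:9]=[CH2:4])=[S:8])cc1` stands a six-membered ring of five carbons and one sulfur. S8 is bonded to the methylene carbon C4 and to C2, and C2 carries a phenyl ring with an acetyl group in the para position. C4 has C9 as its other ring neighbour, and C5, C7 and C9 each bear one hydrogen. On the right stands an open chain: C2 keeps the substituted phenyl ring and now carries S8 as a terminal thiocarbonyl sulfur, while C4 is the methylene end of the chain. The step drawn here, read from left to right, is a six-electron ring opening of a 2H-thiopyran, in which the bond from sulfur to the saturated ring carbon breaks, to an open-chain thiocarbonyl compound with a cis middle double bond. S8-C4 breaks, S8-C2 rises to a double bond, C4-C9 rises to a double bond and C7-C5 rises to a double bond. C5-C2 drops to a single bond, and C9-C7 drops to a single bond.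

The saddle point of this step and the minima on both sides were optimised at B3LYP-D3(BJ)/def2-SVP in the gas phase. Every other level here is a single point on those structures. How high is the barrier at the geometry's own level, and how far does the number differ at the other levels? What reaction energy does each of them give? Unless something else is named, an energy here is an electronic energy at B3LYP-D3(BJ)/def2-SVP in the gas phase, and a barrier is counted from the reactant at its lowest located minimum.

The first single point keeps the basis set of the geometry's own level, and with B3LYP-D3(BJ)/def2-SVP as the reference, B3LYP/def2-SVP//B3LYP-D3(BJ)/def2-SVP moves the barrier, counted from the reactant at its lowest located minimum, by no more than 0.1 kcal/mol, which counts as about the same, in electronic energy in the gas phase. The second keeps the functional of that level on a different basis set, and with B3LYP-D3(BJ)/def2-SVP as the reference, B3LYP-D3(BJ)/def2-TZVP//B3LYP-D3(BJ)/def2-SVP moves the barrier, counted from the reactant at its lowest located minimum, by no more than 0.3 kcal/mol, which counts as about the same, in electronic energy in the gas phase. A second functional on that new basis set is the next case, and with B3LYP-D3(BJ)/def2-SVP as the reference, PBE0-D3(BJ)/def2-TZVP//B3LYP-D3(BJ)/def2-SVP gives a barrier, counted from the reactant at its lowest located minimum, that is 5.5 kcal/mol higher, in electronic energy in the gas phase. A third functional on the same basis set closes the series, and with B3LYP-D3(BJ)/def2-SVP as the reference, ωB97M-V/def2-TZVP//B3LYP-D3(BJ)/def2-SVP gives a barrier, counted from the reactant at its lowest located minimum, that is 7.0 kcal/mol higher, in electronic energy in the gas phase.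

Now the barriers themselves, in the same order of levels. One set of structures, the saddle point and the minima on both sides as optimised at B3LYP-D3(BJ)/def2-SVP, gives a barrier in electronic energy above the reactant at its lowest located minimum in the gas phase of 26.9 kcal/mol at B3LYP-D3(BJ)/def2-SVP, 27.0 kcal/mol at B3LYP/def2-SVP, 27.2 kcal/mol at B3LYP-D3(BJ)/def2-TZVP, 32.4 kcal/mol at PBE0-D3(BJ)/def2-TZVP and 33.9 kcal/mol at ωB97M-V/def2-TZVP.

The reaction energies remain, taken level by level in that order. The step as drawn from left to right has a reaction energy of 16.1 kcal/mol at B3LYP-D3(BJ)/def2-SVP in the gas phase, in electronic energy, between the reactant and the product, each at its lowest located minimum. Next comes a reaction energy of 15.8 kcal/mol at B3LYP/def2-SVP//B3LYP-D3(BJ)/def2-SVP in the gas phase, in electronic energy, between the reactant and the product, each at its lowest located minimum. Then comes a reaction energy of 15.6 kcal/mol at B3LYP-D3(BJ)/def2-TZVP//B3LYP-D3(BJ)/def2-SVP in the gas phase, in electronic energy, between the reactant and the product, each at its lowest located minimum. The series continues with a reaction energy of 21.7 kcal/mol at PBE0-D3(BJ)/def2-TZVP//B3LYP-D3(BJ)/def2-SVP in the gas phase, in electronic energy, between the reactant and the product, each at its lowest located minimum, and it closes with a reaction energy of 20.3 kcal/mol at ωB97M-V/def2-TZVP//B3LYP-D3(BJ)/def2-SVP in the gas phase, in electronic energy, between the reactant and the product, each at its lowest located minimum.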